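A: The forecaster had the structures, the bonds that change, the level and the medium. No energy, no length and no bond order of the calculation reached it. The step as drawn is `CCC[c:10]1[cH:11][cH:3][cH:8][c:1]([O:6][CH2:4][CH:9]=[CH2:2])[cH:5]1>>CCC[C:10]1=[CH:5][C:1](=[O:6])[C@@H:8]([CH2:2][CH:9]=[CH2:4])[CH:3]=[CH:11]1`. As drawn, from left to right, this step is a Claisen-type [3,3]-sigmatropic rearrangement of an allyl vinyl or allyl aryl ether, sulfide or amine.

B: Walk me through the atoms. What is bonded to what on the left?

A: C1 belongs to the benzene ring and carries O6. O6 is joined to C4, C4 to C9, and a double bond links C9 to C2. The ring neighbours of C1 are C8 and C5, and each bears a hydrogen. The propyl chain stands on C10, across the ring from C8.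

B: And on the right?

A: O6-C4 breaks and C8-C2 forms, so the allyl chain moves from the oxygen to C8 with its ends swapped. C8 is now tetrahedral and keeps one hydrogen. C1-O6 rises to a double bond, C4-C9 rises to a double bond, and C9-C2 drops to a single bond. In the ring, C8-C1 drops to a single bond, and the drawn double bonds lie at C3-C11 and C10-C5. The ring keeps its six atoms but has lost its benzene pattern.

B: What did the forecaster make of the price of all that?

A: The forecaster reasoned that the main cost would be the loss of the benzene ring. It expected the new carbonyl group to be strong and the step to stay thermally accessible. The propyl group should scarcely change the barrier, being remote from C8.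

B: And the shape of the saddle point?

A: The forecaster pictured O6-C4 stretched well beyond its normal length. It expected C8-C2 to be still long at that point.

B: Where on the path would that point sit?

A: The forecaster reasoned that a product lying above the reactant would pull the transition state toward the product end. It concluded that the transition state would be central.

B: Then to the computed structures, starting with the bond that breaks.

A: The optimised geometries have O6-C4 at 1.42 Å at the reactant end of the path and O6-C4 at 2.12 Å at the transition state. The forecast of 1.95 Å for O6-C4 came out 0.17 Å too short.

B: The bond that forms?

A: The saddle point has C8-C2 at 2.20 Å, on the road to C8-C2 at 1.56 Å at the product end of the path. For this new bond, the blind forecast of 2.25 Å for C8-C2 at the transition state came out 0.05 Å too long, which counts as a hit.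

B: What of the bonding at the saddle point?

A: By bond order is meant the Wiberg bond order in the IAO basis, by charge the IAO charge, at B3LYP-D3(BJ)/def2-SVP. The two reacting bonds stand at an O6-C4 bond order of 0.30 at the transition state and a C8-C2 bond order of 0.37.

B: And the bonds around them?

A: The allyl chain shows a C4-C9 bond order of 1.51 and a C9-C2 bond order of 1.42, while the oxygen end of the ring has a C1-O6 bond order of 1.44 and a C8-C1 bond order of 1.17. Further round the ring stand a C3-C11 bond order of 1.58 and a C10-C5 bond order of 1.56. Two of the remaining ring bonds carry a C11-C10 bond order of 1.25 and a C8-C3 bond order of 1.26.

B: What do the two ends of the breaking bond carry?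

A: The oxygen has -0.33 e on O6 at the reactant end of the path, and the saddle point puts -0.45 e on O6 at the transition state. Its partner has -0.04 e on C4 at the reactant end of the path, then -0.15 e on C4 at the transition state.

B: How does the path run, and how far along is that point?

A: The path runs in one stage, and along the path O6-C4 changes before C8-C2. O6-C4 has made 69% of its change in bond order at the transition state, and C8-C2 has made 39% of its change in bond order. The two forming and breaking bonds have made 54% of their change in bond order on average. The blind forecast that the transition state would be central holds: the transition state is central.

B: Now the energies.

A: The setting, unless another is named: electronic energy with zero-point energy, ωB97M-V/def2-TZVP//B3LYP-D3(BJ)/def2-SVP, the gas phase, with a barrier measured from the minimum at the reactant end of the path.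

B: What separates the two ends?

A: The step carries a 9.4 kcal/mol reaction energy between the minima at the two ends of the path, in electronic energy with zero-point energy at ωB97M-V/def2-TZVP//B3LYP-D3(BJ)/def2-SVP in the gas phase.

B: And the saddle point?

A: The path has a barrier that comes to 38.6 kcal/mol above the minimum at the reactant end of the path, in electronic energy with zero-point energy at ωB97M-V/def2-TZVP//B3LYP-D3(BJ)/def2-SVP in the gas phase. The blind forecast of 31.5 kcal/mol for the barrier in electronic energy with zero-point energy above the minimum at the reactant end of the path at ωB97M-V/def2-TZVP//B3LYP-D3(BJ)/def2-SVP in the gas phase came out 7.1 kcal/mol too low.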